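`C/[N+:9]([O-:8])=[CH:1]/C1CC1.N#CC[C:4]#[CH:5]>>C[N:9]1[O:8][CH:5]=[C:4](CC#N)[C@@H:1]1C1CC1`

`C/[N+:9]([O-:8])=[CH:1]/C1CC1.FC(F)[C:4]#[CH:5]>>C[N:9]1[O:8][CH:5]=[C:4](C(F)F)[C@@H:1]1C1CC1`

The two reactions drawn here belong to one class: read from left to right, each is a 1,3-dipolar cycloaddition of a nitrone to an alkyne.

Same in both: the nitrone, with a methyl group on N9, O8 as the formally negative oxygen on the formally positive N9, and a cyclopropyl group plus one hydrogen on C1, where C1-N9 is the double bond. Same too: the alkyne end, a terminal triple bond C4-C5, with hydrogen on C5. Two new bonds form in each reaction, C1-C4 and O8-C5. Nothing is drawn as breaking. C1-N9 drops to a single bond. C4-C5, triple in the alkyne, stands as a double bond in the product. The one thing changed is the group on C4. In the cyanomethyl member it is a methylene carrying a cyano group; in the difluoromethyl member it is a single carbon carrying two fluorines and a hydrogen. Either way the group sits directly on an atom that gains a bond, C4, and it is no part of the new ring. Each product is a five-membered ring running O8, C5, C4, C1, N9 and back to O8, with one oxygen, one nitrogen and three carbons. C1 is now a stereocentre holding the cyclopropyl group, and N9 keeps its methyl. The formal charges are gone in both products.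

Both members' barriers are counted from the separated molecules; electronic energy and the gas phase apply to every barrier here; no lower barrier is named where the two lie within 1.0 kcal/mol; the geometries come from B3LYP-D3(BJ)/def2-SVP for both levels. The barriers at B3LYP-D3(BJ)/def2-SVP are 5.9 kcal/mol for the cyanomethyl member and 2.8 kcal/mol for the difluoromethyl member: the difluoromethyl member has the lower barrier, by 3.1 kcal/mol. At ωB97M-V/def2-TZVP the calculation gives 10.5 kcal/mol for the cyanomethyl member and 8.0 kcal/mol for the difluoromethyl member; between the two lies a gap of 2.5 kcal/mol, the difluoromethyl member being the lower. The change from B3LYP-D3(BJ)/def2-SVP to ωB97M-V/def2-TZVP moves the cyanomethyl member's barrier by +4.6 kcal/mol and the difluoromethyl member's by +5.2 kcal/mol; the gap between the two, counted as the difluoromethyl member's barrier less the cyanomethyl member's, changes from -3.1 kcal/mol to -2.5 kcal/mol, by 0.6 kcal/mol. Taking the counted pairs of the class together, 258 pairs of 264 reactions, the same change of level moves a barrier by 4.9 kcal/mol in the median and a pair's gap by 0.5 kcal/mol, sizes without sign; eight of ten gaps move by 1.0 kcal/mol or less; where the gap is called at B3LYP-D3(BJ)/def2-SVP, in 180 pairs, the order holds at ωB97M-V/def2-TZVP in 148, turns in 1 and is too close to call in 31; this pair is among those counted. Where a further pair of the class comes in, the gap at ωB97M-V/def2-TZVP is usually found within 1.0 kcal/mol of the gap at B3LYP-D3(BJ)/def2-SVP; a barrier by itself moves by 4.9 kcal/mol in the median, at least twice as far as a gap (0.5 kcal/mol); none of these numbers says how accurate either level is. With 0.6 kcal/mol, the move of this pair's gap lies within the allowance of 1.0 kcal/mol; the difluoromethyl member has the lower barrier at B3LYP-D3(BJ)/def2-SVP and at ωB97M-V/def2-TZVP alike: the order holds.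

How often such an estimate holds was counted on some computed cases of the class; for further cases it may hold less often.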